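`COC(=O)CC[N+:8]([B-:2](F)(F)[CH2:1][CH:4]=[CH2:6])=[CH2:7]`

Study notes, allyl step. The ring to keep in view has six atoms: C1, B2, N8, C7, C6 and C4. Drawn out, the step is `COC(=O)CC[N+:8]([B-:2](F)(F)[CH2:1][CH:4]=[CH2:6])=[CH2:7]>>COC(=O)CC[N:8]([B:2](F)F)[CH2:7][CH2:6][CH:4]=[CH2:1]`. As drawn, from left to right, this step is a transfer of the allyl group from boron to the imine carbon within the adduct of an allylborane with an imine, over a ring of six, giving an aminoborane. The left side is one molecule with two formal charges, minus on B2 and plus on N8. B2 bears two fluorines beside the allyl group. That group is bonded to boron through C1, and its double bond lies between C4 and C6, with C6 as the methylene end. N8 is double-bonded to C7, another methylene end, and it also carries a two-carbon chain that ends in a methyl ester. The right side is again one molecule, an aminoborane with no formal charges as drawn. One new bond, C6-C7, joins the methylene end of the allyl group to the imine carbon. One bond is gone: C1-B2. C4-C1 rises to a double bond, and C6-C4 drops to a single bond. N8-C7 also drops to a single bond. C7 starts as a methylene end and becomes a methylene group between N8 and C6. On the product side, N8 carries a four-carbon chain running C7, C6, C4, C1, with C1 as its methylene end, and B2 is left with three neighbours, two fluorines and N8. Throughout this class one molecule becomes another; the two reaction energies told here are taken between the reactant and the product, each at its lowest located minimum, as the product side's energy less the reactant side's; everything here is at B3LYP-D3(BJ)/def2-SVP in the gas phase, the geometries and harmonic frequencies too; free energies are for ideal gases at 298.15 K, each species at 1 atm; the entropy term of a correction is minus that temperature times the change of entropy, so a loss of entropy gives it a plus sign. In electronic energy the reaction energy is -21.9 kcal/mol, in free energy -21.0 kcal/mol: this step's correction comes to +0.9 kcal/mol. This correction is made of +1.7 kcal/mol in zero-point energy and thermal enthalpy and -0.8 kcal/mol in the entropy term. Across all classes, over 17,607 computed steps in which one molecule becomes another (none larger than 26 non-hydrogen atoms), +0.1 kcal/mol is the median correction, and from -1.6 kcal/mol to +3.1 kcal/mol lie four in five; without a class to go by, the rule by the count of molecules gives the estimate: the electronic reaction energy itself, with a margin of 3.0 kcal/mol. +1.5 kcal/mol is the median correction of 192 counted steps of this one class; four in five of them lie from +0.5 kcal/mol to +2.6 kcal/mol; the step told here stands inside that range. To estimate the reaction energy in free energy of a further step of this class, add 1.5 kcal/mol to its electronic reaction energy and allow a margin of 1.1 kcal/mol, that range's farthest reach from its median, which covers at least four in five of the counted steps; such a margin covers the correction alone and says nothing of how accurate either reaction energy is; a class whose margin is over half of its median (1.1 kcal/mol on 1.5 kcal/mol) settles the correction's sign in four cases of five and leaves its size between +0.5 kcal/mol and +2.6 kcal/mol: the sign carries over, the amount does not. Here the rule by the count of molecules leaves -21.9 kcal/mol as it stands, and the calculation gives -21.0 kcal/mol: a gap of 0.9 kcal/mol, inside that rule's margin of 3.0 kcal/mol. With the class known, -21.9 kcal/mol plus 1.5 kcal/mol comes to -20.4 kcal/mol, which leaves 0.6 kcal/mol to the computed -21.0 kcal/mol, inside the class's margin of 1.1 kcal/mol; of the two the class's rule lands nearer.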